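Start with the step as drawn, and look at what sits on the labelled atoms: `C1[CH:5]=[CH:7][CH:2]=[CH:4]1.CCC(=O)[C:1]#[C:8]CC>>CCC(=O)[C:1]1=[C:8](CC)[C@H:5]2C[C@@H:4]1[CH:2]=[CH:7]2`. C1 of the alkyne bears the ketone carbonyl, and C8 bears an ethyl group. On the ring, C4 and C5 each carry one hydrogen, and both are joined to the ring's methylene carbon. Which bonds have to change? C5-C8 forms and C4-C1 forms, so two new bonds appear. C7-C2 rises to a double bond, while C5-C7 and C2-C4 each drop to a single bond. C8-C1 is drawn triple on the left and double on the right.

As drawn, from left to right, this step is a Diels-Alder reaction with an alkyne as the dienophile.

Turning an acyl group about its bond to the alkyne carbon can give more than one saddle point, and only one of them is given here, so its barrier is not shown to be the lowest; in a check of twelve reactions of ester and ketone alkynes (b3lyp-d3bj with def2-svp, three starts each, one group turned) two or three were found, the next about as high as the lowest on ten.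

So what would you expect from the structures alone? The forecaster reasoned that the ring was locked in the reactive shape, so that no cost would be paid for reaching it. The forecaster reasoned that the ketone on C1 would lower the alkyne's empty orbital and let the diene attack more readily. The ethyl group on C8 should partly cancel that help. Bending the linear alkyne should cost something too. The forecaster concluded that the barrier would sit below that of an unactivated alkyne.

And the energy of reaction? The forecaster pictured two pi bonds traded for two sigma bonds. The forecaster argued that a triple bond stores energy, which should make the step strongly downhill. It thought the bridged product would give a little of that back.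

Now you need a convention. Hold on to this one: the setting, unless another is named: electronic energy, ωB97M-V/def2-TZVP//B3LYP-D3(BJ)/def2-SVP, the gas phase, with a barrier measured from the separated molecules.

How high is the saddle point? The calculation places it at a barrier of 17.5 kcal/mol above the separated molecules, in electronic energy at ωB97M-V/def2-TZVP//B3LYP-D3(BJ)/def2-SVP in the gas phase.

The blind forecast of 17.0 kcal/mol for the barrier in electronic energy above the separated molecules at ωB97M-V/def2-TZVP//B3LYP-D3(BJ)/def2-SVP in the gas phase was 0.5 kcal/mol too low, which counts as a hit.

That is the bare electronic energy. What do the other kinds of energy give for the same saddle point? Zero-point energy comes first, with a barrier of 19.0 kcal/mol above the separated molecules, in electronic energy with zero-point energy at ωB97M-V/def2-TZVP//B3LYP-D3(BJ)/def2-SVP in the gas phase. Enthalpy is next, at a barrier of 18.4 kcal/mol above the separated molecules, in enthalpy at ωB97M-V/def2-TZVP//B3LYP-D3(BJ)/def2-SVP in the gas phase.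

The free energy of activation is the gap in free energy between the saddle point and the starting molecules, the quantity that enters a rate constant. The harmonic treatment gives a barrier of 32.3 kcal/mol above the separated molecules, in free energy (harmonic, 1 atm) at ωB97M-V/def2-TZVP//B3LYP-D3(BJ)/def2-SVP in the gas phase. Treat the low modes after Grimme and you have a barrier of 32.5 kcal/mol above the separated molecules, in free energy (low modes after Grimme, 1 atm) at ωB97M-V/def2-TZVP//B3LYP-D3(BJ)/def2-SVP in the gas phase. Change the standard state and you arrive at a barrier of 30.4 kcal/mol above the separated molecules, in free energy (harmonic, 1 M) at ωB97M-V/def2-TZVP//B3LYP-D3(BJ)/def2-SVP in the gas phase. The Grimme treatment on that same standard state brings you to a barrier of 30.6 kcal/mol above the separated molecules, in free energy (low modes after Grimme, 1 M) at ωB97M-V/def2-TZVP//B3LYP-D3(BJ)/def2-SVP in the gas phase.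

Now keep the geometries and change the method. What happens to the electronic barrier? With the saddle point and the minima on both sides kept as optimised at B3LYP-D3(BJ)/def2-SVP, the barrier in electronic energy above the separated molecules in the gas phase comes to 12.3 kcal/mol at B3LYP-D3(BJ)/def2-SVP, 10.5 kcal/mol at B3LYP-D3(BJ)/6-31G(d), 11.9 kcal/mol at PBE0-D3(BJ)/def2-TZVP and 17.5 kcal/mol at ωB97M-V/def2-TZVP. Take the shifts one at a time. Set against B3LYP-D3(BJ)/def2-SVP, B3LYP-D3(BJ)/6-31G(d)//B3LYP-D3(BJ)/def2-SVP lowers the barrier, counted from the separated molecules, by 1.8 kcal/mol; both barriers are in electronic energy in the gas phase. Set against B3LYP-D3(BJ)/def2-SVP, PBE0-D3(BJ)/def2-TZVP//B3LYP-D3(BJ)/def2-SVP moves the barrier, counted from the separated molecules, by 0.4 kcal/mol: the two values count as about the same; both barriers are in electronic energy in the gas phase.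

Where does the step lead? Look at the far end of the path.

The blind forecast of -38.0 kcal/mol for the reaction energy in electronic energy between the separate, relaxed molecules of the two sides at ωB97M-V/def2-TZVP//B3LYP-D3(BJ)/def2-SVP in the gas phase was 0.4 kcal/mol too low, which counts as a hit.

The calculation arrives at a reaction energy of -37.6 kcal/mol between the separate, relaxed molecules of the two sides, in electronic energy at ωB97M-V/def2-TZVP//B3LYP-D3(BJ)/def2-SVP in the gas phase. The path ends with a reaction energy of -28.6 kcal/mol between the minima at the two ends of the path, in electronic energy at ωB97M-V/def2-TZVP//B3LYP-D3(BJ)/def2-SVP in the gas phase. The same two minima also give a reaction energy of -27.1 kcal/mol between the minima at the two ends of the path, in electronic energy at B3LYP-D3(BJ)/def2-SVP in the gas phase.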